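Which atoms join up in this step, and what sits on them?

Read the groups off the drawing, `C[C:9](C)=[S+:1][O-:6].COC[C:4](C(=O)OC)=[CH2:8]>>COC[C@@:4]1(C(=O)OC)[C:9](C)(C)[S:1][O:6][CH2:8]1`: two methyl groups sit on C9, a methoxycarbonyl group and a methoxymethyl group sit on C4, and C8 is a bare methylene end with two hydrogens. As drawn, from left to right, this step is a 1,3-dipolar cycloaddition of a sulfine (a thiocarbonyl oxide) to an alkene.

Take the two sides one at a time. On the left stand two molecules. The sulfine `C[C:9](C)=[S+:1][O-:6]` is a chain of three atoms, C9, S1 and O6, with C9 double-bonded to S1, a positive charge on S1 and a negative charge on O6. The alkene `[CH2:8]=[C:4](COC)C(=O)OC` has its double bond between C4 and C8. On the right stands one molecule, `COC[C@:4]1(C(=O)OC)[CH2:8][O:6][S:1][C:9]1(C)C`, a ring of five atoms in the sequence C4, C9, S1, O6, C8. Two bonds form: C9-C4 links the sulfine carbon to the alkene carbon that bears both groups, and O6-C8 links the sulfine oxygen to the methylene end. C9-S1 drops to a single bond, and so does C4-C8. The two formal charges are gone from the product, where S1 is a neutral sulfur between C9 and O6. C4 now has four carbon neighbours and is drawn as a stereocentre.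

Only the level of the energy changes: the geometries are those of B3LYP-D3(BJ)/def2-SVP; reaction energies are differences between the separate, relaxed molecules of the two sides; all energies are electronic energies in the gas phase. For this step the calculation gives a reaction energy of -35.9 kcal/mol at B3LYP-D3(BJ)/def2-SVP and of -16.9 kcal/mol at B3LYP-D3(BJ)/def2-TZVP; the shift is +19.0 kcal/mol. Among the 512 steps counted for this class, the same change of level shifts the reaction energy by +18.3 kcal/mol in the median, by +17.3 kcal/mol to +19.8 kcal/mol in eight of ten; this step, one of those counted, lies inside that span. Given a further step of the class, the reaction energy at B3LYP-D3(BJ)/def2-TZVP is estimated as the one at B3LYP-D3(BJ)/def2-SVP plus 18.3 kcal/mol, allowing 1.5 kcal/mol, as far as that span reaches from the median; what the margin covers is the shift's spread among the counted steps, not the error of either level. For this step the rule yields -35.9 kcal/mol plus 18.3 kcal/mol, that is -17.6 kcal/mol, where B3LYP-D3(BJ)/def2-TZVP gives -16.9 kcal/mol; the difference, 0.7 kcal/mol, is inside the margin. B3LYP-D3(BJ)/def2-TZVP puts this step's reaction energy too high: on the same geometries ωB97M-V/def2-TZVP gives -28.8 kcal/mol.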